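The bonds to make and break all stand in one drawing: `C[CH2:6][OH:3].CCC/[CH:4]=[N:5]/C>>C[CH:6]=[O:3].CCC[CH2:4][NH:5]C`. H6-C6 breaks and H6-C4 forms, which hands H6 from the carbinol carbon of the alcohol to the imine carbon; O3-H3 breaks and H3-N5 forms, which hands H3 from oxygen to nitrogen. The alcohol is ethanol: C6 bears a methyl group, O3, H6 and a second hydrogen. The imine is the one from butanal and methylamine: C4 bears a propyl group and one hydrogen, N5 bears a methyl group, and a double bond joins the two atoms. C6-O3 rises to a double bond and gives ethanal. C4-N5 drops to a single bond and gives a secondary amine in which C4 now bears the former H6 and N5 now bears the former H3.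

We have computed 54 reactions of this reaction's class ourselves and counted them into a card (a summary in numbers, counted over reactions of one class); as drawn, each of them is an uncatalysed transfer of two hydrogens from an alcohol to an imine; these reactions all pair an alkanol, a primary alcohol, or a secondary alcohol with a methyl group on the carbinol carbon, with an imine of formaldehyde, an N-methyl aldimine of another aldehyde or an imine of acetone; in all they have 7 to 11 non-hydrogen atoms. At ωB97M-V/def2-TZVP//B3LYP-D3(BJ)/def2-SVP in the gas phase, all energies are electronic; a barrier counts from the separated molecules. On the card the middle eight tenths of the barriers run from 28.1 kcal/mol to 31.3 kcal/mol, around a median of 29.4 kcal/mol. Estimating each member by the median of all the others gives a mean absolute error of 1.0 kcal/mol, and 85% of the members come out within two kcal/mol. The card's estimate for this reaction, made without it, comes to 29.5 kcal/mol. This reaction's barrier from the calculation itself is 29.2 kcal/mol. This barrier lies inside the span in which eight of ten of the card's barriers lie. By 0.3 kcal/mol the estimate is too high: a miss smaller than the card's mean error, 1.0 kcal/mol. At the saddle point, H6-C4 measures 1.51 Å to 1.54 Å in eight of ten of the card's reactions, 1.53 Å by the card's estimate and 1.53 Å in the calculation; H3-N5 measures 1.10 Å to 1.16 Å in eight of ten of the card's reactions, 1.14 Å by the card's estimate and 1.15 Å in the calculation; H6-C6 measures 1.26 Å to 1.29 Å in eight of ten of the card's reactions, 1.28 Å by the card's estimate and 1.28 Å in the calculation; O3-H3 measures 1.32 Å to 1.47 Å in eight of ten of the card's reactions, 1.38 Å by the card's estimate and 1.36 Å in the calculation.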